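Take a look at the two partners as drawn, and keep your eye on their ends. In `[O-:6]/[S+:5]=[CH:1]/c1ccc(Cl)cc1` the carbon C1 carries a hydrogen and a para-chlorophenyl ring. It is double-bonded to S5, which bears a positive charge and is joined to O6, which bears a negative one. In `[CH:3]#[C:8]c1ncco1` a triple bond joins C8 and C3. C8 carries an oxazole ring, and C3 carries a hydrogen.

How can these ends meet? In two ways. On the path named substituted carbon at carbon, `Clc1ccc(/[CH:1]=[S+:5]/[O-:6])cc1.c1coc([C:8]#[CH:3])n1>>Clc1ccc([C@@H:1]2[S:5][O:6][CH:3]=[C:8]2c2ncco2)cc1`, C1-C8 forms and O6-C3 forms. On the path named substituted carbon at oxygen, `Clc1ccc(/[CH:1]=[S+:5]/[O-:6])cc1.c1coc([C:8]#[CH:3])n1>>Clc1ccc([C@H:1]2[S:5][O:6][C:8](c3ncco3)=[CH:3]2)cc1`, C1-C3 forms and O6-C8 forms. Either way you close a five-membered ring of C1, S5, O6 and the two former alkyne carbons. C1-S5 drops to a single bond, and C8-C3 drops to a double bond. The carbon with the oxazole ring ends up bonded to C1 on one path and to O6 on the other.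

What would you guess from the drawings alone? The forecaster reasoned that the filled frontier orbital of the sulfur-centred dipole would be concentrated on C1. It reasoned that the oxazole ring would give the empty orbital of the triple bond its larger lobe on C3. The forecaster judged that C1 should pair with C3 and O6 with C8. The forecaster argued that the two rings would repel each other on adjacent forming centres if C1 met C8. The forecaster expected that the substituted carbon at oxygen path would have the lower barrier, and that the gap would be clear.

Unless something else is named, an energy here is an electronic energy at ωB97M-V/def2-TZVP on geometries from B3LYP-D3(BJ)/def2-SVP in the gas phase, and a barrier is counted from the separated molecules. On the order of the two barriers, the blind forecast that the substituted carbon at oxygen path would have the lower barrier does not hold: the barrier in electronic energy above the separated molecules at ωB97M-V/def2-TZVP//B3LYP-D3(BJ)/def2-SVP in the gas phase on the substituted carbon at oxygen path, 18.4 kcal/mol, is higher than that on the substituted carbon at carbon path, 16.3 kcal/mol. The blind forecast of 3.0 kcal/mol for the gap by which the substituted carbon at oxygen path would lie below the other, both barriers taken in electronic energy above the separated molecules at ωB97M-V/def2-TZVP//B3LYP-D3(BJ)/def2-SVP in the gas phase, came out 5.1 kcal/mol too large.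

What do the two saddle points look like? Look at the one where C1 meets C8: the optimised structure has lengths of 2.44 Å for C1-C8 and 1.91 Å for O6-C3 at the transition state of the substituted carbon at carbon path. The bond orders are of Wiberg's kind, in the IAO basis, at B3LYP-D3(BJ)/def2-SVP. How far have the forming bonds come here? The two forming bonds have made 30% of their change in bond order on average at the transition state of the substituted carbon at carbon path. Now turn to the saddle point where C1 meets C3, which has lengths of 2.05 Å for C1-C3 and 2.40 Å for O6-C8 at the transition state of the substituted carbon at oxygen path. There, the two forming bonds have made 30% of their change in bond order on average, and at the transition state of the substituted carbon at oxygen path, C1-C3 is further along than O6-C8.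

With both saddle points in view, the substituted carbon at carbon path is favoured over the substituted carbon at oxygen path, of the paths computed. In numbers, the barrier in electronic energy above the separated molecules at ωB97M-V/def2-TZVP//B3LYP-D3(BJ)/def2-SVP in the gas phase of the substituted carbon at carbon path lies 2.1 kcal/mol below that of the substituted carbon at oxygen path.

What do the two transition states share, and where do they part? The transition state is early in both paths. Does the progress of the forming bonds separate them? The mean share of their change in bond order that the two forming bonds have made at the transition state of the substituted carbon at oxygen path, 30%, and that at the transition state of the substituted carbon at carbon path, 30%, are about the same. And the balance between the two forming bonds? The synchronicity at the transition state of the substituted carbon at oxygen path, 0.61, is smaller than that at the transition state of the substituted carbon at carbon path, 0.75. Now you can turn to the product side, where the reaction energy in electronic energy between the separate, relaxed molecules of the two sides at ωB97M-V/def2-TZVP//B3LYP-D3(BJ)/def2-SVP in the gas phase on the substituted carbon at oxygen path, -54.5 kcal/mol, is higher than that on the substituted carbon at carbon path, -58.5 kcal/mol. Last, here is a second pair of barriers for you to set beside the first: the barrier in electronic energy above the separated molecules at B3LYP-D3(BJ)/def2-SVP in the gas phase on the substituted carbon at oxygen path, 8.9 kcal/mol, is higher than that on the substituted carbon at carbon path, 5.4 kcal/mol.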